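Which bonds have to be made and broken between the labelled atoms of `Cl[C:6]1=[C:5](Cl)[CH2:7][C:3](=[O:4])[CH2:9]1>>[O+:4]#[C-:3].Cl[C:6](=[CH2:9])[C:5](Cl)=[CH2:7]`? As drawn, from left to right, this step is a cheletropic loss of carbon monoxide from a cyclic ketone to a diene.

C9-C3 and C7-C3 break, and no new bond joins two atoms that were apart. C9-C6 rises to a double bond, as does C5-C7, and C6-C5 drops to a single bond. C3-O4, drawn double on the left, is drawn triple on the right.

What are the molecules on each side? The left side holds one, a cyclic ketone with five carbons in its ring. The right side holds two: carbon monoxide, with a positive formal charge on O4 and a negative one on C3, and an open chain of four carbons, the diene.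

What sits at the reacting atoms? C7 and C9 are methylene carbons with two hydrogens each, and C5 and C6 each bear one chlorine. In the diene, C7 and C9 are the chain ends, and C5 and C6 are its inner carbons.

All energies are electronic energies in the gas phase; one set of geometries, optimised at B3LYP-D3(BJ)/def2-SVP, serves both levels; each reaction energy is taken between the separate, relaxed molecules of the two sides. At M06-2X/def2-TZVP this step's reaction energy is 23.9 kcal/mol; at ωB97M-V/def2-TZVP it is 25.2 kcal/mol; that is a shift of +1.3 kcal/mol. Over 454 counted steps of this class, shifts run from +1.0 kcal/mol to +2.6 kcal/mol in eight cases of ten, with a median of +1.8 kcal/mol; this step is among those counted and lies inside that span. Given a further step of the class, add 1.8 kcal/mol to its reaction energy at M06-2X/def2-TZVP to estimate the one at ωB97M-V/def2-TZVP, allowing 0.8 kcal/mol (how far the span above reaches from its median); what the margin covers is the shift's spread among the counted steps, not the error of either level. This step by the rule: 23.9 kcal/mol plus 1.8 kcal/mol comes to 25.7 kcal/mol; the value computed at ωB97M-V/def2-TZVP is 25.2 kcal/mol, a gap of 0.5 kcal/mol, inside the margin.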